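`COC[C@:5]12[CH:7]=[CH:4][C@H:3]([CH2:8][CH2:11]1)[C:1](C#N)=[C:9]2C#N`

C5, one bridgehead of the bicyclic reactant, carries a methoxymethyl group and no hydrogen; C3, the other bridgehead, carries one hydrogen. C9, next to C5, and C1, next to C3, bear one cyano group each and are joined by a double bond. C7, next to C5, and C4, next to C3, are joined by the second double bond and carry one hydrogen each. The third bridge consists of two methylene carbons, with C8 bonded to C3 and C11 bonded to C5. The step as drawn is `COC[C@:5]12[CH:7]=[CH:4][C@H:3]([CH2:8][CH2:11]1)[C:1](C#N)=[C:9]2C#N>>COC[c:5]1[cH:7][cH:4][cH:3][c:1](C#N)[c:9]1C#N.[CH2:8]=[CH2:11]`. The step drawn here, read from left to right, is a retro-Diels-Alder loss of an alkene from a bicyclooctadiene to an arene. The bonds that break are C5-C11 and C3-C8, which releases ethylene. The six ring carbons that remain form a benzene ring, with two adjacent cyano groups beside the methoxymethyl group.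

The forecaster reasoned that two single bonds would have to stretch at once while the new ring was still incomplete, and it expected that stretching to set the height of the barrier. The forecaster judged that the arene ring and one new pi bond would outweigh the two lost single bonds, and it expected a net release of energy on the way to the products.

For what follows, energies are given in electronic energy at ωB97M-V/def2-TZVP//B3LYP-D3(BJ)/def2-SVP in the gas phase, unless something else is named, and a barrier is counted from the reactant at its lowest located minimum. The calculation finds a barrier in electronic energy above the reactant at its lowest located minimum at ωB97M-V/def2-TZVP//B3LYP-D3(BJ)/def2-SVP in the gas phase that comes to 35.6 kcal/mol. The blind forecast of 35.0 kcal/mol for the barrier in electronic energy above the reactant at its lowest located minimum at ωB97M-V/def2-TZVP//B3LYP-D3(BJ)/def2-SVP in the gas phase came out 0.6 kcal/mol too low, which counts as a hit.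

This bare electronic figure is the start of a series. Zero-point energy is the vibrational energy that every molecule keeps even at absolute zero. With that term included, the saddle point has a barrier in electronic energy with zero-point energy above the reactant at its lowest located minimum at ωB97M-V/def2-TZVP//B3LYP-D3(BJ)/def2-SVP in the gas phase that comes to 32.9 kcal/mol. Enthalpy comes next, with a barrier in enthalpy above the reactant at its lowest located minimum at ωB97M-V/def2-TZVP//B3LYP-D3(BJ)/def2-SVP in the gas phase that comes to 33.3 kcal/mol. The harmonic treatment of free energy brings a barrier in free energy (harmonic, 1 atm) above the reactant at its lowest located minimum at ωB97M-V/def2-TZVP//B3LYP-D3(BJ)/def2-SVP in the gas phase that comes to 32.3 kcal/mol. The change of standard state appears in a barrier in free energy (harmonic, 1 M) above the reactant at its lowest located minimum at ωB97M-V/def2-TZVP//B3LYP-D3(BJ)/def2-SVP in the gas phase that comes to 32.3 kcal/mol. The treatment of the low modes enters with a barrier in free energy (low modes after Grimme, 1 atm) above the reactant at its lowest located minimum at ωB97M-V/def2-TZVP//B3LYP-D3(BJ)/def2-SVP in the gas phase that comes to 32.4 kcal/mol. Both changes at once yield a barrier in free energy (low modes after Grimme, 1 M) above the reactant at its lowest located minimum at ωB97M-V/def2-TZVP//B3LYP-D3(BJ)/def2-SVP in the gas phase that comes to 32.4 kcal/mol. The method used for the geometries allows the same comparison. Going from electronic energy to free energy (harmonic, 1 atm) at B3LYP-D3(BJ)/def2-SVP in the gas phase lowers the barrier, counted from the reactant at its lowest located minimum, by 3.3 kcal/mol.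

A second starting point for the count is the end of the path itself. From there the calculation has a barrier in electronic energy above the minimum at the reactant end of the path at ωB97M-V/def2-TZVP//B3LYP-D3(BJ)/def2-SVP in the gas phase that comes to 35.5 kcal/mol.

Now to where the step leads. The path has a reaction energy in electronic energy between the minima at the two ends of the path at B3LYP-D3(BJ)/def2-SVP in the gas phase that comes to -3.1 kcal/mol. It also has a reaction energy in electronic energy between the minima at the two ends of the path at ωB97M-V/def2-TZVP//B3LYP-D3(BJ)/def2-SVP in the gas phase that comes to 1.6 kcal/mol. The calculation adds a reaction energy in electronic energy between the separate, relaxed molecules of the two sides at ωB97M-V/def2-TZVP//B3LYP-D3(BJ)/def2-SVP in the gas phase that comes to 5.6 kcal/mol. The blind forecast of -9.0 kcal/mol for the reaction energy in electronic energy between the separate, relaxed molecules of the two sides at ωB97M-V/def2-TZVP//B3LYP-D3(BJ)/def2-SVP in the gas phase came out 14.6 kcal/mol too low.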